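`[H]/[N:7]=[CH:2]\C.C[CH:8]1O[CH:5]1[CH3:6]`

The drawn structures offer a short list of groups. The epoxide is a three-membered ring of two carbons and one oxygen, and each ring carbon bears one methyl group and one hydrogen. One ring carbon is C8. The other ring carbon is C5, and its methyl carbon is C6, which carries the hydrogen H6 among its three hydrogens. In the imine, the carbon C2 bears a methyl group and a hydrogen, and the nitrogen N7 bears a single hydrogen. The reaction as drawn is `[H]/[N:7]=[CH:2]\C.C[CH:8]1O[CH:5]1[CH3:6]>>C[CH:2]([NH2:7])[CH:8](C)O[CH:5]=[CH2:6]`.

Comparing the two sides gives the bonds at stake. Two bonds form, C8-C2 and H6-N7, and two break, C5-C8 and C6-H6. C5-C6 rises to a double bond and C2-N7 drops to a single bond. The ring oxygen stays bonded to both C5 and C8, so the three-membered ring opens at its carbon-carbon edge. The nitrogen ends up with two hydrogens, one of them H6. At the transition state the reacting atoms form a ring of six atoms: C2, N7, H6, C6, C5 and C8.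

From these structures alone, a forecaster could reason toward the height of the barrier and the course of the path. The forecaster argued that C5-C8 was still a full single bond between two saturated carbons. It reasoned that H6 sat on an unactivated methyl group with no acidity to help its transfer. The forecaster concluded that the cost of stretching two strong sigma bonds in one motion would set the barrier.

The forecaster reasoned that the ring bond was the weakest and would stretch first. It thought that this stretching would unmask carbanion-like character at C8, and that C8 would then engage the imine carbon C2. The double bond between C5 and C6 should demand the departure of H6 only once C8-C2 was largely made. H6 would then slide to N7 late. The forecaster concluded that C8-C2 would form before H6-N7. It pictured a late transition state with the heavy-atom reorganisation mostly done. It also expected a path in two stages through its single saddle.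

Two conventions are needed before any number enters. Throughout, barriers are counted from the complex of the two partners; unless something else is named they are given in electronic energy, in the gas phase, at B3LYP-D3(BJ)/def2-SVP. By bond order is meant the Wiberg bond order in the IAO basis, by charge the IAO charge.

How high does the path climb? The climb comes out as a barrier of 56.0 kcal/mol in electronic energy above the complex of the two partners at B3LYP-D3(BJ)/def2-SVP in the gas phase. The same saddle point carries a barrier of 64.1 kcal/mol in electronic energy above the complex of the two partners at ωB97M-V/def2-TZVP//B3LYP-D3(BJ)/def2-SVP in the gas phase. The blind forecast of 58.0 kcal/mol for the barrier in electronic energy above the complex of the two partners at B3LYP-D3(BJ)/def2-SVP in the gas phase came out 2.0 kcal/mol too high, which counts as a hit.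

Where on the path does that saddle stand? The transition state comes at 36% of the stretch of the path in which the bonds change. The blind forecast that the transition state would be late does not hold: judged by how far the bond changes have come, the transition state is central.

Which distances describe the molecule at that point? Four labelled bonds carry the account: the two new contacts C8-C2 and H6-N7, and the two old bonds C5-C8 and C6-H6. 36% into the stretch of the path in which the bonds change, the electronic energy at B3LYP-D3(BJ)/def2-SVP in the gas phase stands at 56.0 kcal/mol above the complex of the two partners; C8-C2 is 2.39 Å long (bond order 0.29), H6-N7 is 1.13 Å long (0.66), C5-C8 is 1.76 Å long (0.56), C6-H6 is 1.66 Å long (0.23).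

How do these bonds stand against one another at the saddle? C6-H6 and H6-N7 are about equally far along at the transition state. At the transition state, H6-N7 is further along than C8-C2, and at the transition state, C6-H6 is further along than C8-C2. At the transition state, C6-H6 is further along than C5-C8, and at the transition state, C5-C8 is less advanced than H6-N7.

The same comparison can be run along the whole stretch, bond by bond. How far along that stretch does each bond reach its midpoint? C6-H6 is half changed at 27% of the stretch of the path in which the bonds change, and H6-N7 is half changed at 28% of that stretch. C5-C8 is half changed at 39% of that stretch, and C8-C2 is half changed at 50% of that stretch. The forecast that the ring bond would stretch first does not hold: C5-C8 reaches its midpoint after C6-H6. Along the path C6-H6 and H6-N7 change together, and along the path C6-H6 changes before C8-C2. For the sequence of the two new bonds, the blind forecast that C8-C2 would change before H6-N7 along the path does not hold: along the path C8-C2 lags behind H6-N7. As to the shape of the path, the forecast that the path would run in two stages does not hold: the path has a single stage.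

The remaining place to look is the closing part of the stretch, where the same four bonds can be inspected once more. 99% into the stretch of the path in which the bonds change, the electronic energy at B3LYP-D3(BJ)/def2-SVP in the gas phase stands at 15.1 kcal/mol above the complex of the two partners; C8-C2 is 1.88 Å long (bond order 0.83), H6-N7 is 1.02 Å long (0.89), C5-C8 is 2.21 Å long (0.03), C6-H6 is 2.14 Å long (0.03). The point at 99% of that stretch is not the path's end: its energy stands 31.0 kcal/mol above the minimum at the product end of the path. The calculation gives a reaction energy in electronic energy between the minima at the two ends of the path at B3LYP-D3(BJ)/def2-SVP in the gas phase that comes to -15.9 kcal/mol.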